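At the reactant end of the path, the two molecules still have the bonds they are drawn with. The reaction as drawn is `C/[N:5]=[N+:9](\C)[N-:3]C.C1[CH:4]=[CH:6]1>>C[N:5]1[N:9](C)[N:3](C)[C@H:6]2C[C@@H:4]12`.

The step drawn here, read from left to right, is a 1,3-dipolar cycloaddition of an azimine to an alkene.

One partner, `C/[N:5]=[N+:9](\C)[N-:3]C`, is a chain of three nitrogen atoms with a methyl group on each. N5 is drawn with a double bond to N9, N9 bears the positive formal charge, and N3 at the other end of the chain bears the negative one. The other partner, `C1[CH:4]=[CH:6]1`, is a three-membered ring: C4 and C6 share a double bond, and a methylene group is bonded to both of them.

The labels on the two sides show what has to happen. N5-C4 forms, and N3-C6 forms. C4-C6 drops to a single bond, and N5-N9 drops to a single bond. The drawn product, `C[N:5]1[C@@H:4]2C[C@@H:6]2[N:3](C)[N:9]1C`, holds a five-membered ring of three nitrogen and two carbon atoms, and this ring shares C4 and C6 with the three-membered ring. Its drawing carries no formal charges, and each of the three nitrogen atoms has three single bonds.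

What follows is electronic energy at B3LYP-D3(BJ)/def2-SVP in the gas phase wherever nothing else is named, with each barrier counted from the complex of the two partners. Bond orders are Wiberg bond orders in the IAO basis.

The atoms to watch are N5 and C4 on one side, N3 and C6 on the other. How far apart do they stand close to the start of the stretch of the path in which the bonds change? 3% into the stretch of the path in which the bonds change, the electronic energy at B3LYP-D3(BJ)/def2-SVP in the gas phase stands at 5.5 kcal/mol above the complex of the two partners; N5-C4 is 2.61 Å long (bond order 0.07), N3-C6 is 2.72 Å long (0.06).

Where does the transition state lie? The transition state lies at 44% of the stretch of the path in which the bonds change, and judged by how far the bond changes have come, the transition state is early. Its shape is endo: the methylene group bonded to C4 and C6 points to the side of the dipole's middle atom, N9.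

How high is that transition state? The calculation gives a barrier of 13.9 kcal/mol in electronic energy above the complex of the two partners at B3LYP-D3(BJ)/def2-SVP in the gas phase. Beside it stands a barrier of 16.8 kcal/mol in electronic energy above the complex of the two partners at ωB97M-V/def2-TZVP//B3LYP-D3(BJ)/def2-SVP in the gas phase. The path has a single stage.

And what lengths and bond orders do N5-C4 and N3-C6 come to? 98% into the stretch of the path in which the bonds change, the electronic energy at B3LYP-D3(BJ)/def2-SVP in the gas phase stands at 30.1 kcal/mol below the complex of the two partners; N5-C4 is 1.52 Å long (bond order 0.97), N3-C6 is 1.61 Å long (0.92). The point at 98% of that stretch is not the path's end: its energy stands 12.4 kcal/mol above the minimum at the product end of the path. Across the step, the calculation finds a -42.5 kcal/mol reaction energy in electronic energy between the minima at the two ends of the path at B3LYP-D3(BJ)/def2-SVP in the gas phase.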